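The bonds to make in `COC(=O)[C:5](C)=[N+:7]=[N-:2].c1coc([C:1]#[CH:8])n1>>COC(=O)[C@@:5]1(C)[N:7]=[N:2][CH:8]=[C:1]1c1ncco1` are C5-C1 and N2-C8. No bond has to break outright. C5-N7 drops to a single bond, and the triple bond C1-C8 ends up as a double bond. The new ring has five atoms: C5, N7, N2, C8 and C1. C5 keeps its methyl and ester groups, and C1 keeps the oxazole ring.

As drawn, from left to right, this step is a 1,3-dipolar cycloaddition of a diazo compound to an alkyne.

A synthetic chemist asks for one barrier and gets several numbers, all correct, for one and the same saddle point. How high is it in plain electronic energy? Where does it stand once heat and free energy come in? Does the figure stay put when the count starts from another place? And where does the step end?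

To begin with, energies are given in electronic energy at ωB97M-V/def2-TZVP//B3LYP-D3(BJ)/def2-SVP in the gas phase and a barrier is counted from the separated molecules, unless something else is named. On that footing the step has a barrier of 14.9 kcal/mol above the separated molecules, in electronic energy at ωB97M-V/def2-TZVP//B3LYP-D3(BJ)/def2-SVP in the gas phase. With zero-point energy the step has a barrier of 15.8 kcal/mol above the separated molecules, in electronic energy with zero-point energy at ωB97M-V/def2-TZVP//B3LYP-D3(BJ)/def2-SVP in the gas phase.

The enthalpy of activation is the difference in heat content between the saddle point and the starting molecules, vibrations included. In enthalpy the step shows a barrier of 15.3 kcal/mol above the separated molecules, in enthalpy at ωB97M-V/def2-TZVP//B3LYP-D3(BJ)/def2-SVP in the gas phase. Free energy comes next, and the step stands at a barrier of 29.2 kcal/mol above the separated molecules, in free energy (harmonic, 1 atm) at ωB97M-V/def2-TZVP//B3LYP-D3(BJ)/def2-SVP in the gas phase. Treating the low modes in a separate way, the calculation has a barrier of 29.9 kcal/mol above the separated molecules, in free energy (low modes after Grimme, 1 atm) at ωB97M-V/def2-TZVP//B3LYP-D3(BJ)/def2-SVP in the gas phase. A change of standard state brings a barrier of 27.3 kcal/mol above the separated molecules, in free energy (harmonic, 1 M) at ωB97M-V/def2-TZVP//B3LYP-D3(BJ)/def2-SVP in the gas phase. Both changes in one go bring a barrier of 28.0 kcal/mol above the separated molecules, in free energy (low modes after Grimme, 1 M) at ωB97M-V/def2-TZVP//B3LYP-D3(BJ)/def2-SVP in the gas phase.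

All of these count from the separated molecules. The count can also start from the complex of the two molecules, the minimum at the reactant end of the path. From that complex the step has a barrier of 21.8 kcal/mol above the complex of the two partners, in electronic energy at ωB97M-V/def2-TZVP//B3LYP-D3(BJ)/def2-SVP in the gas phase. In free energy the same zero brings a barrier of 23.3 kcal/mol above the complex of the two partners, in free energy (harmonic, 1 M) at ωB97M-V/def2-TZVP//B3LYP-D3(BJ)/def2-SVP in the gas phase. How far apart do the two zeros lie? Counted from the complex of the two partners the barrier in electronic energy at B3LYP-D3(BJ)/def2-SVP in the gas phase is 10.1 kcal/mol higher than counted from the separated molecules. Keep basis-set superposition in mind: with a double-zeta basis, partners that sit close use each other's basis functions, so the complex and the saddle point both come out a few kcal/mol too low relative to the separated molecules.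

The step ends with a reaction energy that comes to -48.0 kcal/mol between the minima at the two ends of the path, in electronic energy at ωB97M-V/def2-TZVP//B3LYP-D3(BJ)/def2-SVP in the gas phase. The path also has a reaction energy that comes to -42.5 kcal/mol between the minima at the two ends of the path, in electronic energy at B3LYP-D3(BJ)/def2-SVP in the gas phase.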